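Which bonds have to be made and broken in `COC(C[S:4][O:9][CH2:6][C:1]#[CH:3])OC>>COC(C[S@:4]([CH:3]=[C:1]=[CH2:6])=[O:9])OC`? The step drawn here, read from left to right, is a [2,3]-sigmatropic rearrangement of a propargylic sulfenate to an allenyl sulfoxide.

One bond forms: C3-S4, between the sulfur and the terminal alkyne carbon. One bond breaks: C6-O9, between the propargylic methylene carbon and the oxygen on sulfur.

How are the reacting atoms joined in the reactant `[CH:3]#[C:1][CH2:6][O:9][S:4]CC(OC)OC`? S4 is a divalent sulfur with two single bonds, one to O9 and one to a methylene carbon of the side chain. O9 is bonded to S4 and C6. C6 carries two hydrogens and is joined to C1. C1 is joined by a triple bond to C3, which carries one hydrogen.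

Which other bonds change among these atoms? Three change order. C1-C6 rises to a double bond, O9-S4 rises to a double bond, and C3-C1 drops to a double bond. At the saddle point the reacting atoms form a ring of five atoms: C3, C1, C6, O9 and S4.

What sits beyond the reacting atoms? The side chain on S4 runs through its methylene carbon to a carbon bearing two methoxy groups and one hydrogen. This chain stands on S4 on both sides of the arrow, and none of its bonds changes.

What is new in the product `[CH2:6]=[C:1]=[CH:3][S@:4](=[O:9])CC(OC)OC`? An allene spans C3, C1 and C6, with a methylene end at C6, while C3 bears sulfur and one hydrogen. S4 is now a sulfoxide sulfur bearing O9, C3 and the side chain, and it is drawn with one defined configuration.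

Counted from the reactant at its lowest located minimum: electronic energies, gas phase, geometries from B3LYP-D3(BJ)/def2-SVP throughout. From B3LYP/def2-SVP to B3LYP-D3(BJ)/def2-SVP this step's barrier goes from 24.0 kcal/mol to 22.1 kcal/mol: by -1.9 kcal/mol. Its class, 66 steps computed alike, has a median of -2.3 kcal/mol for that change, with eight of ten from -4.0 kcal/mol to -1.1 kcal/mol: this step lies inside that span. What to allow for on a next step of this class computed alike: 1.7 kcal/mol around the barrier at B3LYP/def2-SVP with the class's median added, as in eight of ten or more of these steps. This step's own sum, 21.7 kcal/mol, misses its barrier at B3LYP-D3(BJ)/def2-SVP by 0.4 kcal/mol: within the allowance; with nothing added the two barriers lie 1.9 kcal/mol apart; this step is one of the 66 steps counted.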